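Student: If I quote a barrier for butadiene adding to fluorobenzoquinone, how far does that number depend on the level at which it was obtained?

Tutor: Let us begin with the structures as drawn. The diene `[CH2:9]=[CH:8][CH:5]=[CH2:3]` is a chain of four carbons, C9, C8, C5 and C3, with a methylene group at each end and nothing but hydrogen on any of them. The partner `O=C1[CH:6]=[CH:1]C(=O)C(F)=C1` is a six-membered ring with two carbonyl groups and two carbon-carbon double bonds. One of these double bonds carries the fluorine. The other, C6-C1, carries only hydrogens, and each of its carbons sits next to a carbonyl carbon. It is this unsubstituted double bond that reacts.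

Written with labels, the step is `[CH2:9]=[CH:8][CH:5]=[CH2:3].O=C1C=C(F)C(=O)[CH:1]=[CH:6]1>>O=C1C=C(F)C(=O)[C@H:1]2[CH2:3][CH:5]=[CH:8][CH2:9][C@@H:6]12`. Two bonds form, C9-C6 and C3-C1. C9-C8 and C5-C3 each drop to a single bond, C6-C1 drops to a single bond, and C8-C5 rises to a double bond. The product `O=C1C(F)=CC(=O)[C@@H:6]2[CH2:9][CH:8]=[CH:5][CH2:3][C@H:1]12` holds a new cyclohexene ring that shares C1 and C6 with the old ring. At the saddle point the reacting atoms form a ring of six atoms, and the approach is exo. The saddle point and the minima on both sides were optimised at B3LYP-D3(BJ)/def2-SVP; every other level is a single point on those geometries.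

What is open, then? How high is the barrier at the level of the geometries, and what does each of the other levels give for it?

A convention comes before any energy: energies are given in electronic energy at B3LYP-D3(BJ)/def2-SVP in the gas phase, unless something else is named, and a barrier is counted from the separated molecules.

For the geometry's own level and the four others, the barrier in electronic energy above the separated molecules in the gas phase, always with the saddle point and the minima on both sides as optimised at B3LYP-D3(BJ)/def2-SVP, comes to 9.2 kcal/mol at B3LYP-D3(BJ)/def2-SVP, 8.6 kcal/mol at B3LYP-D3(BJ)/6-31G(d), 12.4 kcal/mol at M06-2X/6-311+G(d,p), 14.7 kcal/mol at ωB97X-D/6-311+G(d,p) and 13.3 kcal/mol at ωB97X-D/def2-SVP.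

Now the shifts against the geometry's own level, in the same order of levels. With the other basis set, in electronic energy in the gas phase, the change from B3LYP-D3(BJ)/def2-SVP to B3LYP-D3(BJ)/6-31G(d)//B3LYP-D3(BJ)/def2-SVP moves the barrier, counted from the separated molecules, by 0.7 kcal/mol, which counts as about the same. Next, in electronic energy in the gas phase, the change from B3LYP-D3(BJ)/def2-SVP to M06-2X/6-311+G(d,p)//B3LYP-D3(BJ)/def2-SVP raises the barrier, counted from the separated molecules, by 3.1 kcal/mol. Then, in electronic energy in the gas phase, the change from B3LYP-D3(BJ)/def2-SVP to ωB97X-D/6-311+G(d,p)//B3LYP-D3(BJ)/def2-SVP raises the barrier, counted from the separated molecules, by 5.5 kcal/mol. Finally, in electronic energy in the gas phase, the change from B3LYP-D3(BJ)/def2-SVP to ωB97X-D/def2-SVP//B3LYP-D3(BJ)/def2-SVP raises the barrier, counted from the separated molecules, by 4.1 kcal/mol.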